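On the drawn bicycle `C[Si](C)(C)O[C:8]1=[C:2](C#N)[C@@H:7]2O[C@H:9]1[CH:4]=[CH:5]2`, C8 carries the trimethylsilyloxy group and its double-bond partner C2 carries the cyano group, while C4 and C5 carry only hydrogen. The bridgehead carbons C7 and C9 each carry one hydrogen and share the ring oxygen. The skeleton is a six-membered carbon ring spanned by an oxygen bridge. C7 is bonded to C2 and C5, and C9 is bonded to C8 and C4, so each bridgehead holds one bond to the substituted alkene bridge and one bond to the unsubstituted alkene bridge. The molecule can come apart in two ways, and each way breaks two carbon-carbon bonds and gives a furan. In both, the ring oxygen stays bonded to C7 and C9. What differs is the pair of bonds that goes.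

One path, `C[Si](C)(C)O[C:8]1=[C:2](C#N)[C@@H:7]2O[C@H:9]1[CH:4]=[CH:5]2>>C[Si](C)(C)O[C:8]#[C:2]C#N.o1[cH:7][cH:5][cH:4][cH:9]1`, breaks C7-C2 and C9-C8. C2 and C8 depart as the alkyne `C[Si](C)(C)OC#CC#N`, with both substituents on it, and the parent furan `c1ccoc1` remains. The other path, `C[Si](C)(C)O[C:8]1=[C:2](C#N)[C@@H:7]2O[C@H:9]1[CH:4]=[CH:5]2>>C[Si](C)(C)O[c:8]1[c:2](C#N)[cH:7]o[cH:9]1.[CH:5]#[CH:4]`, breaks C7-C5 and C9-C4. C4 and C5 depart as acetylene `C#C`, and both substituents stay on the furan `C[Si](C)(C)Oc1cocc1C#N`.

From these structures the forecaster reasoned that the choice would rest on which pair of bonds would be better set up to break. Loss of the unsubstituted bridge was expected to free two plain vinylic carbons with nothing special to stabilize them. The forecaster argued that acetylene would be a poor fragment to expel, being small and unstabilized. At C2 the cyano group should delocalize developing negative character, and at C8 the silyloxy oxygen should stabilize developing positive character. The forecaster pictured a polarized transition state for the substituted bridge. The forecaster reasoned that the alkyne from that bridge would be additionally conjugated through the cyano group. The more substituted bridge was thought to be the better leaving piece and the weaker link from the start. The forecaster expected that loss of the more substituted bridge would have the lower barrier, and that a clear gap would separate the two paths.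

Energies are given in electronic energy at ωB97M-V/def2-TZVP//B3LYP-D3(BJ)/def2-SVP in the gas phase, unless something else is named, and a barrier is counted from the reactant at its lowest located minimum. On the order of the two barriers, the blind forecast that the loss of more substituted bridge path would have the lower barrier holds: the barrier in electronic energy above the reactant at its lowest located minimum at ωB97M-V/def2-TZVP//B3LYP-D3(BJ)/def2-SVP in the gas phase on the loss of less substituted bridge path, 46.4 kcal/mol, is higher than that on the loss of more substituted bridge path, 45.0 kcal/mol. The blind forecast of 8.0 kcal/mol for the gap by which the loss of more substituted bridge path would lie below the other, both barriers taken in electronic energy above the reactant at its lowest located minimum at ωB97M-V/def2-TZVP//B3LYP-D3(BJ)/def2-SVP in the gas phase, came out 6.6 kcal/mol too large.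

The saddle points themselves come next, and by bond order is meant the Wiberg bond order in the IAO basis, by charge the IAO charge, at B3LYP-D3(BJ)/def2-SVP. Along the path that expels the alkyne, C7-C2 stands at 77% of its change in bond order at the transition state of the loss of more substituted bridge path, and C9-C8 stands at 49% of its change in bond order. C7-C2 is further along than C9-C8 at the transition state of the loss of more substituted bridge path. On the path that expels acetylene, C7-C5 stands at 60% of its change in bond order at the transition state of the loss of less substituted bridge path, and C9-C4 stands at 65% of its change in bond order. The transition state is late in both paths.

Turning from the saddle points to the separated products of the two reactions, the reaction energy in electronic energy between the separate, relaxed molecules of the two sides at ωB97M-V/def2-TZVP//B3LYP-D3(BJ)/def2-SVP in the gas phase on the loss of less substituted bridge path, 24.7 kcal/mol, is higher than that on the loss of more substituted bridge path, 23.0 kcal/mol. With both reactions in view, the loss of more substituted bridge path is favoured over the loss of less substituted bridge path, of the paths computed. The barrier in electronic energy above the reactant at its lowest located minimum at ωB97M-V/def2-TZVP//B3LYP-D3(BJ)/def2-SVP in the gas phase of the loss of less substituted bridge path lies 1.4 kcal/mol above that of the loss of more substituted bridge path. The barrier in electronic energy above the reactant at its lowest located minimum at B3LYP-D3(BJ)/def2-SVP in the gas phase on the loss of more substituted bridge path, 37.0 kcal/mol, is lower than that on the loss of less substituted bridge path, 41.7 kcal/mol.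

What remains is the pair of bridgehead carbons at the two saddle points. The charge on C7 at the transition state of the loss of more substituted bridge path, 0.08 e, and that at the transition state of the loss of less substituted bridge path, 0.08 e, are about the same. At the other bridgehead, the charge on C9 at the transition state of the loss of more substituted bridge path, 0.05 e, is more positive than that at the transition state of the loss of less substituted bridge path, 0.01 e. Does the charge on C9 at the transition state go along with the barrier here?

In this pair the lower barrier in electronic energy above the reactant at its lowest located minimum at ωB97M-V/def2-TZVP//B3LYP-D3(BJ)/def2-SVP in the gas phase goes with the more positive charge on C9 at the transition state.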